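I start with what is drawn. The dipole `[CH:8]#[N+:6][NH-:2]` is three heavy atoms in a row: C8 bears one hydrogen, N6 the formal positive charge, N2 one hydrogen and the formal negative charge. The partner `C=CC[CH:9]=[CH2:3]` has two terminal double bonds joined through one methylene group. Only C3 and C9 react. C3 is the methylene end. C9 bears the allyl group. C8-C3 forms and N2-C9 forms, which gives the ring in `C=CC[C@@H:9]1[NH:2][N:6]=[CH:8][CH2:3]1`, with the allyl group on the carbon next to the ring nitrogen that bears hydrogen.

How high is the climb? The forecaster reasoned that this dipole is very energetic and has small frontier-orbital gaps toward a plain alkene, so the barrier should be low. It reasoned that the allyl group would push the barrier up only slightly against the unsubstituted alkene. The forecaster thought that trading a high-energy linear dipole and one pi bond for two sigma bonds in a five-membered ring should release much energy.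

Now I need a convention: what follows is electronic energy at ωB97M-V/def2-TZVP on geometries from B3LYP-D3(BJ)/def2-SVP in the gas phase wherever nothing else is named, with each barrier counted from the separated molecules. For the saddle point the calculation finds a barrier in electronic energy above the separated molecules at ωB97M-V/def2-TZVP//B3LYP-D3(BJ)/def2-SVP in the gas phase that comes to 8.4 kcal/mol. On that number, the blind forecast of 9.0 kcal/mol for the barrier in electronic energy above the separated molecules at ωB97M-V/def2-TZVP//B3LYP-D3(BJ)/def2-SVP in the gas phase lies 0.6 kcal/mol over the calculated value and counts as a hit. Across the whole step I get a reaction energy in electronic energy between the separate, relaxed molecules of the two sides at ωB97M-V/def2-TZVP//B3LYP-D3(BJ)/def2-SVP in the gas phase that comes to -70.3 kcal/mol. The blind forecast of -56.0 kcal/mol for the reaction energy in electronic energy between the separate, relaxed molecules of the two sides at ωB97M-V/def2-TZVP//B3LYP-D3(BJ)/def2-SVP in the gas phase lies 14.3 kcal/mol over the calculated value.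

I move on through the kinds of energy. Next comes a barrier in electronic energy with zero-point energy above the separated molecules at ωB97M-V/def2-TZVP//B3LYP-D3(BJ)/def2-SVP in the gas phase that comes to 9.7 kcal/mol. The enthalpy of activation is the enthalpy of the saddle point minus that of the starting molecules, thermal terms included. Here it is a barrier in enthalpy above the separated molecules at ωB97M-V/def2-TZVP//B3LYP-D3(BJ)/def2-SVP in the gas phase that comes to 9.1 kcal/mol. Then free energy: going from electronic energy to free energy (harmonic, 1 atm) at B3LYP-D3(BJ)/def2-SVP in the gas phase raises the barrier, counted from the separated molecules, by 12.0 kcal/mol. The same saddle point has a barrier in free energy (harmonic, 1 atm) above the separated molecules at ωB97M-V/def2-TZVP//B3LYP-D3(BJ)/def2-SVP in the gas phase that comes to 20.3 kcal/mol. With the low modes treated differently I read a barrier in free energy (low modes after Grimme, 1 atm) above the separated molecules at ωB97M-V/def2-TZVP//B3LYP-D3(BJ)/def2-SVP in the gas phase that comes to 20.9 kcal/mol. Changing the standard state as well leaves a barrier in free energy (low modes after Grimme, 1 M) above the separated molecules at ωB97M-V/def2-TZVP//B3LYP-D3(BJ)/def2-SVP in the gas phase that comes to 19.0 kcal/mol.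

Now I keep the geometries and change the level: with the saddle point and the minima on both sides kept as optimised at B3LYP-D3(BJ)/def2-SVP, the barrier in electronic energy above the separated molecules in the gas phase comes to 4.8 kcal/mol at B3LYP-D3(BJ)/def2-SVP, 7.5 kcal/mol at M06-2X/6-311+G(d,p), 4.4 kcal/mol at PBE0-D3(BJ)/def2-SVP, 7.4 kcal/mol at ωB97X-D/def2-SVP and 8.4 kcal/mol at ωB97M-V/def2-TZVP. Against the geometry's own level, in electronic energy in the gas phase, the change from B3LYP-D3(BJ)/def2-SVP to M06-2X/6-311+G(d,p)//B3LYP-D3(BJ)/def2-SVP raises the barrier, counted from the separated molecules, by 2.7 kcal/mol. Likewise, in electronic energy in the gas phase, the change from B3LYP-D3(BJ)/def2-SVP to ωB97X-D/def2-SVP//B3LYP-D3(BJ)/def2-SVP raises the barrier, counted from the separated molecules, by 2.6 kcal/mol. And in electronic energy in the gas phase, the change from B3LYP-D3(BJ)/def2-SVP to PBE0-D3(BJ)/def2-SVP//B3LYP-D3(BJ)/def2-SVP moves the barrier, counted from the separated molecules, by 0.4 kcal/mol, which counts as about the same.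

The media remain. For acetonitrile, going from the gas phase to a conductor-like polarizable continuum model of acetonitrile at B3LYP-D3(BJ)/def2-SVP, in electronic energy, raises the barrier, counted from the separated molecules, by 2.0 kcal/mol, while going from the gas phase to the SMD (solvation model based on density) continuum model of acetonitrile at B3LYP-D3(BJ)/def2-SVP, in electronic energy, moves the barrier, counted from the separated molecules, by 0.9 kcal/mol, which counts as about the same. For toluene, going from the gas phase to a conductor-like polarizable continuum model of toluene at B3LYP-D3(BJ)/def2-SVP, in electronic energy, raises the barrier, counted from the separated molecules, by 1.1 kcal/mol, and going from the gas phase to the SMD (solvation model based on density) continuum model of toluene at B3LYP-D3(BJ)/def2-SVP, in electronic energy, moves the barrier, counted from the separated molecules, by 0.2 kcal/mol, which counts as about the same.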